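`c1ccc(/[CH:6]=[CH:1]/[CH:9]=[CH:4]\[CH:2]=[CH:11]/[CH3:8])cc1>>c1ccc([CH2:6]/[CH:1]=[CH:9]\[CH:4]=[CH:2]/[CH:11]=[CH2:8])cc1`

`C[Si](C)(C)/[CH:6]=[CH:1]/[CH:9]=[CH:4]\[CH:2]=[CH:11]/[CH3:8]>>C[Si](C)(C)[CH2:6]/[CH:1]=[CH:9]\[CH:4]=[CH:2]/[CH:11]=[CH2:8]`

The two reactions drawn here belong to one class: read from left to right, each is a [1,7]-sigmatropic hydrogen shift.

Both the phenyl member and the trimethylsilyl member share one reacting frame: an open chain of seven carbon atoms, linked in the sequence C8, C11, C2, C4, C9, C1, C6, with three alternating double bonds. C8 is the methyl carbon at one end of this chain, and C6 is the carbon at the opposite end. H8 is one of the three hydrogens on C8. In each reaction the H8-C8 bond breaks and the H8-C6 bond forms, so H8 ends on the opposite end of the chain. Along the chain, C8-C11 rises to a double bond, C11-C2 drops to a single bond, C2-C4 rises to a double bond, C4-C9 drops to a single bond, C9-C1 rises to a double bond and C1-C6 drops to a single bond. The one group that is changed is the substituent on C6: a phenyl ring in the phenyl member, and a silicon atom bearing three methyl groups in the trimethylsilyl member. It sits directly on a reacting atom, the carbon that gains the bond to H8. Each product is again an open chain with three double bonds, now ending in a terminal methylene at C8, while C6 has become a saturated carbon carrying two hydrogens and the group.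

The zero of both barriers is the reactant at its lowest located minimum; every barrier below is an electronic energy at B3LYP-D3(BJ)/def2-SVP; no lower barrier is named where the two lie within 1.0 kcal/mol; each structure is the one optimised in the gas phase, with the solvent model added by a single-point calculation. In the gas phase the barrier is 25.9 kcal/mol for the phenyl member and 22.7 kcal/mol for the trimethylsilyl member; the trimethylsilyl member's is the lower by 3.2 kcal/mol. The phenyl member comes to a barrier of 26.8 kcal/mol in a conductor-like polarizable continuum model of acetonitrile, the trimethylsilyl member to one of 23.3 kcal/mol: the two lie 3.5 kcal/mol apart, and the trimethylsilyl member has the lower barrier. Between the gas phase and the conductor-like model of acetonitrile the two barriers move by +0.9 kcal/mol (the phenyl member) and +0.6 kcal/mol (the trimethylsilyl member); the trimethylsilyl member's barrier less the phenyl member's makes a gap of -3.2 kcal/mol before the change and of -3.5 kcal/mol after, a move of 0.3 kcal/mol. Taking the counted pairs of the class together, 165 pairs of 68 reactions, by size, the median move is 0.5 kcal/mol for a barrier and 0.1 kcal/mol for a gap, and eight gaps of ten move by 0.5 kcal/mol or less; where the gap is called in the gas phase, in 103 pairs, the order holds in the conductor-like model of acetonitrile in 96, turns in none and is too close to call in 7; the class's count takes in this pair too. If a further pair of this class is in question, the estimate of the gap in the conductor-like model of acetonitrile is the gap in the gas phase, to within 0.5 kcal/mol in eight cases of ten; a barrier by itself moves by 0.5 kcal/mol in the median, at least twice as far as a gap (0.1 kcal/mol); how true the continuum model is lies outside these numbers. Here the gap moves by 0.3 kcal/mol, which is within the allowance of 0.5 kcal/mol; the trimethylsilyl member has the lower barrier in the gas phase and in the conductor-like model of acetonitrile alike: the order holds.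

How often such an estimate holds was counted on some computed cases of the class; for further cases it may hold less often.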